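The question: for the reaction `[H]/[N:7]=[C:9](\C)CC.N[CH:4]([OH:1])[CH3:2]>>N[CH:4]=[O:1].CC[C:9](C)([NH2:7])[CH3:2]`, how high is the barrier and what does the transition state look like?

The forecaster could see the structures, the bonds that change, the level and the medium; it could see no number of the calculation. Partner A is `[CH3:2][CH:4](N)[OH:1]`, which bears O1, C2, C4 and H1, and partner B is `[H]/[N:7]=[C:9](\C)CC`, which bears N7 and C9. In partner A, C4 bears the amino group, the methyl carbon C2 and O1, and O1 carries H1. In partner B, C9 carries a methyl group and an ethyl group and is double-bonded to N7. Two bonds form, C2-C9 and H1-N7. Two bonds break, C4-C2 and O1-H1. C4-O1 rises to a double bond, and C9-N7 drops to a single bond. The reacting atoms form a ring of six atoms at the transition state.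

The forecaster reasoned that the move of a methyl carbon from C4 to C9 would be the decisive feature. It reasoned that a hydrogen could bridge two centres cheaply, while a saturated carbon would have to pass through a pentacoordinate-like geometry with poor overlap. The forecaster expected a very slow step, with the barrier fixed by the cost of that geometry. It thought the amino group on C4 would help only modestly, and that the two alkyl groups on C9 would add to the cost of the approach of C2. The transfer of H1 from O1 to N7 should be easy and should run ahead of the carbon transfer. The forecaster pictured a long, partly formed C2-C9 bond with the methyl group roughly midway between C4 and C9. It expected H1-N7 to be close to complete at the transition state. The forecaster reasoned that heavy-atom reorganisation was the main motion and that bond making and breaking were roughly balanced, so the transition state should be central.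

Now the calculation. Energies are given in electronic energy at M06-2X/def2-TZVP//B3LYP-D3(BJ)/def2-SVP in the gas phase, unless something else is named, and a barrier is counted from the complex of the two partners. The path has a single stage, and its saddle point has a single imaginary frequency of 599i cm-1. The step has a reaction energy in electronic energy between the minima at the two ends of the path at M06-2X/def2-TZVP//B3LYP-D3(BJ)/def2-SVP in the gas phase that comes to -15.9 kcal/mol. The barrier in electronic energy above the complex of the two partners in the gas phase, always with the saddle point and the minima on both sides as optimised at B3LYP-D3(BJ)/def2-SVP, comes to 58.3 kcal/mol at B3LYP-D3(BJ)/def2-SVP, 65.4 kcal/mol at ωB97M-V/def2-TZVP and 64.9 kcal/mol at M06-2X/def2-TZVP. The blind forecast of 52.0 kcal/mol for the barrier in electronic energy above the complex of the two partners at M06-2X/def2-TZVP//B3LYP-D3(BJ)/def2-SVP in the gas phase came out 12.9 kcal/mol too low.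

What does each partner pay to reach the shape of the saddle point? The electronic distortion energy of partner A at B3LYP-D3(BJ)/def2-SVP in the gas phase, 116.5 kcal/mol, is larger than that of partner B, 6.9 kcal/mol. The saddle point also holds an electronic interaction energy of -73.6 kcal/mol between the two distorted partners at the transition state at B3LYP-D3(BJ)/def2-SVP in the gas phase.

Next comes the geometry. The optimised structure has C2-C9 at 2.63 Å at the transition state, and the path ends with C2-C9 at 1.55 Å at the product end of the path. The blind forecast of 2.25 Å for C2-C9 at the transition state came out 0.38 Å too short. The transferred hydrogen shows H1-N7 at 1.10 Å, and the path ends with H1-N7 at 1.02 Å at the product end of the path. The blind forecast of 1.15 Å for H1-N7 at the transition state came out 0.05 Å too long, which counts as a hit.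

For the breaking bonds, the path starts with C4-C2 at 1.54 Å at the reactant end of the path and O1-H1 at 0.98 Å. The saddle point has C4-C2 at 2.25 Å at the transition state and O1-H1 at 1.42 Å.

By bond order is meant the Wiberg bond order in the IAO basis, by charge the IAO charge, at B3LYP-D3(BJ)/def2-SVP. The carbon-oxygen and carbon-nitrogen bonds of the ring show a bond order of 1.40 for C4-O1 at the transition state and a bond order of 1.54 for C9-N7. Charge moves between the partners as well: partner B has given up 0.24 e of charge at the transition state, and partner A has taken up 0.24 e of charge at the transition state.

How far has each of the four forming and breaking bonds come? C2-C9 stands at 24% of its change in bond order at the transition state, while H1-N7 stands at 69% of its change in bond order. C4-C2 stands at 59% of its change in bond order, and O1-H1 stands at 72% of its change in bond order. On average the four forming and breaking bonds stand at 56% of their change in bond order. The blind forecast that the transition state would be central holds: the saddle point is central.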